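`CN([N:3]=[O:7])[O:6][C:5](N)=O`

Start with the bonds. C5-N3 forms. C5-O6 breaks. That is the whole drawn change, and I write it down so that I keep hold of it.

Now the structures. The reactant is `CN([N:3]=[O:7])[O:6][C:5](N)=O`. I read it atom by atom. A central nitrogen carries a methyl group, the nitroso nitrogen N3 and the oxygen O6. N3 is double-bonded to O7. O6 is bonded to C5, and C5 is a carbonyl carbon that also holds an amino group. The product is `CN([N+:3](=[O:7])[C:5](N)=O)[O-:6]`. There C5, with its carbonyl oxygen and its amino group, is attached to N3. N3 is drawn with a positive formal charge and O6 with a negative one. The carbamoyl group has moved from oxygen to nitrogen.

Which atoms take part? I count them round: C5, O6, the central nitrogen, N3. The reacting atoms form a ring of four atoms at the transition state. I accept that and move on.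

My questions. How high does the path go? Where along the change of the bonds does the top lie? How do C5-N3 and C5-O6 stand at the points I look at? Does the path run in one go or with a stop on the way?

Conventions, once, so that I can read energies and bond orders: the level is B3LYP-D3(BJ)/def2-SVP in the gas phase and the energies are given in electronic energy, unless something else is named; a barrier is counted from the minimum at the reactant end of the path. Also, bond orders are Wiberg bond orders in the IAO basis.

I take the shape of the path as my starting item. The calculation finds that the path runs in one stage. Good, no intermediate to look for.

Now I walk from the reactant end. I watch two things in the molecule: the distance from C5 to N3 across the ring, and the length of the link from C5 to O6. At my opening stop, 25% into the stretch of the path in which the bonds change, the electronic energy at B3LYP-D3(BJ)/def2-SVP in the gas phase stands at 14.2 kcal/mol above the minimum at the reactant end of the path; C5-N3 is 2.35 Å long (bond order 0.04), C5-O6 is 1.46 Å long (0.81).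

Next I want the top itself. I ask for its place on the path, and the transition state lies at 68% of the stretch of the path in which the bonds change. As a verdict on its character, judged by how far the bond changes have come, the transition state is central.

How do the two bonds pace themselves? I let the computed bond orders speak, one bond at a time. C5-O6 reaches half of its change at 60% of the stretch of the path in which the bonds change. C5-N3 reaches half of its change at 69% of that stretch.

Now the height. For the path itself the computed result is a 35.7 kcal/mol barrier in electronic energy above the minimum at the reactant end of the path at B3LYP-D3(BJ)/def2-SVP in the gas phase. On the same geometries, a second method yields a 41.4 kcal/mol barrier in electronic energy above the minimum at the reactant end of the path at ωB97M-V/def2-TZVP//B3LYP-D3(BJ)/def2-SVP in the gas phase.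

One more stop, on the product side of the top. I look again at the same two distances around C5, and at the energy there. In the calculation, 75% into the stretch of the path in which the bonds change, the electronic energy at B3LYP-D3(BJ)/def2-SVP in the gas phase stands at 34.5 kcal/mol above the minimum at the reactant end of the path; C5-N3 is 1.84 Å long (bond order 0.46), C5-O6 is 2.06 Å long (0.23).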